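Let us begin with what the forecaster could see, and what not. It had the drawn structures, the list of bonds that change, the shape of the saddle point, the level and the medium. It had no number from the calculation. You are in the same position for the next few minutes, so look at the drawing with me: `Br/[CH:7]=[CH:4]/[CH:9]=[CH2:5].CN(C)C(=O)[CH:8]=[CH2:6]>>CN(C)C(=O)[C@@H:8]1[C@@H:7](Br)[CH:4]=[CH:9][CH2:5][CH2:6]1`.

What do the structures say? On one side stands a chain of four carbons, C7, C4, C9 and C5, with a bromine atom on C7. On the other side stands an alkene, C6 and C8, with the dimethylamide group on C8. To fix the names, partner A is `[CH2:5]=[CH:9]/[CH:4]=[CH:7]/Br`, which bears C4, C5, C7 and C9, and partner B is `[CH2:6]=[CH:8]C(=O)N(C)C`, which bears C6 and C8. In the product a ring of six carbons has closed. C5-C6 forms and C7-C8 forms. The double bonds C5-C9, C4-C7 and C6-C8 each drop to a single bond, and C9-C4 rises to a double bond. The reacting atoms form a ring of six atoms at the transition state, and its shape is exo, with the amide carbonyl group s-cis to the C6-C8 double bond.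

Now the forecast. The forecaster reasoned that the dimethylamide group pulls electron density from the alkene only moderately, since the nitrogen lone pair feeds the carbonyl group. To the forecaster the bromine atom would neither strongly help nor strongly hamper its partner. Both substituted ends meet at one of the new bonds, and the forecaster expected that bond to be the longer of the two at the saddle point. It reasoned that the carbon bearing the amide group should be the better end for building up partial charge. The unsubstituted ends were expected to stand closer. For the height of the climb, the forecaster thought of a moderately activated alkene and a weakly perturbed four-carbon partner. It reasoned that two molecules becoming one should pay for lost translational and rotational freedom, and that the exo approach should add a little on top. As for the look of the saddle point, the forecaster pictured an early one, with the new bonds still long.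

So much for reasoning from the drawing. Where do the unsubstituted ends stand? The optimised structure has a C5-C6 distance of 2.07 Å at the transition state. On that distance, the forecast of 2.18 Å for C5-C6 is 0.11 Å longer than the calculated value and counts as a hit. And the ends that carry the bromine atom and the amide group? There the saddle point shows a C7-C8 distance of 2.45 Å. The forecast of 2.45 Å for C7-C8 is exactly the calculated value and counts as a hit. The motion across the saddle point has a single imaginary frequency of 470i cm-1.

How far have the bonds themselves come? You need a convention before you can ask: by bond order is meant the Wiberg bond order in the IAO basis, by charge the IAO charge, at B3LYP-D3(BJ)/def2-SVP. With that settled, C5-C6 has covered 45% of the way to its product bond order at the transition state, and C7-C8 has covered 27% of the way to its product bond order. The calculation adds that on average the two forming bonds stand at 36% of their change in bond order. Turning to the position of the saddle point along the way, the blind forecast that the transition state would be early holds: this is an early transition state.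

What does each molecule pay to reach this shape? One more convention is due at this point: barriers are counted from the separated molecules; unless something else is named they are given in free energy (harmonic, 1 atm), in the gas phase, at ωB97M-V/def2-TZVP//B3LYP-D3(BJ)/def2-SVP. Splitting the saddle point into its two bent molecules, you find that the electronic distortion energy of partner A at B3LYP-D3(BJ)/def2-SVP in the gas phase, 18.3 kcal/mol, is larger than that of partner B, 9.7 kcal/mol. Against this cost stands an electronic interaction energy of -21.2 kcal/mol between the two distorted partners at the transition state at B3LYP-D3(BJ)/def2-SVP in the gas phase. What remains is a 6.9 kcal/mol barrier in electronic energy above the separated molecules at B3LYP-D3(BJ)/def2-SVP in the gas phase.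

And where does the product lie? The ring closure comes with a reaction energy of -30.7 kcal/mol in free energy (harmonic, 1 atm) between the separate, relaxed molecules of the two sides at ωB97M-V/def2-TZVP//B3LYP-D3(BJ)/def2-SVP in the gas phase.

How high, finally, is the climb in the quantity that was asked for? The computed answer is a 30.6 kcal/mol barrier in free energy (harmonic, 1 atm) above the separated molecules at ωB97M-V/def2-TZVP//B3LYP-D3(BJ)/def2-SVP in the gas phase. Set beside it, the blind forecast of 30.0 kcal/mol for the barrier in free energy (harmonic, 1 atm) above the separated molecules at ωB97M-V/def2-TZVP//B3LYP-D3(BJ)/def2-SVP in the gas phase lies 0.6 kcal/mol under the calculated value and counts as a hit.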